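The structures of `C[C:2]#[N+:9][O-:3].COc1ccc(C[C:8]#[CH:1])cc1>>COc1ccc(C[c:8]2[o:3][n:9][c:2](C)[cH:1]2)cc1` show a methyl group on C2, which is joined to N9, and N9 bears O3 with its formal negative charge. In the other partner, C1 is the terminal alkyne carbon and carries hydrogen, while C8 carries a methylene group linked to a methoxyphenyl ring. Two bonds form, C2-C1 and O3-C8, and they close a five-membered ring through C1, C2, N9, O3 and C8. The step drawn here, read from left to right, is a 1,3-dipolar cycloaddition of a nitrile oxide to an alkyne.

The forecaster judged that neither partner was strongly polarized. It reasoned that the methyl group on C2 would slow the dipole slightly. The forecaster thought that a saturated carbon would keep the methoxyphenyl ring out of conjugation with the alkyne. The forecaster assumed that alkynes were slightly less reactive than alkenes toward nitrile oxides. The forecaster concluded that this nearly neutral pair would face a barrier with a small extra cost from the methyl group. The forecaster expected a strongly exothermic step because two pi bonds would be traded for two sigma bonds and a new heterocycle would appear.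

As to the energies, what follows is electronic energy at ωB97M-V/def2-TZVP on geometries from B3LYP-D3(BJ)/def2-SVP in the gas phase wherever nothing else is named, with each barrier counted from the separated molecules. The calculation finds a 14.5 kcal/mol barrier in electronic energy above the separated molecules at ωB97M-V/def2-TZVP//B3LYP-D3(BJ)/def2-SVP in the gas phase. The blind forecast of 15.0 kcal/mol for the barrier in electronic energy above the separated molecules at ωB97M-V/def2-TZVP//B3LYP-D3(BJ)/def2-SVP in the gas phase came out 0.5 kcal/mol too high, which counts as a hit.

Zero-point energy is the vibrational energy that a molecule retains in its lowest vibrational state. Including it gives a 14.9 kcal/mol barrier in electronic energy with zero-point energy above the separated molecules at ωB97M-V/def2-TZVP//B3LYP-D3(BJ)/def2-SVP in the gas phase. The next kind of energy shows a 14.7 kcal/mol barrier in enthalpy above the separated molecules at ωB97M-V/def2-TZVP//B3LYP-D3(BJ)/def2-SVP in the gas phase. Free energy brings a 25.3 kcal/mol barrier in free energy (harmonic, 1 atm) above the separated molecules at ωB97M-V/def2-TZVP//B3LYP-D3(BJ)/def2-SVP in the gas phase. The treatment of low modes leads to a 26.7 kcal/mol barrier in free energy (low modes after Grimme, 1 atm) above the separated molecules at ωB97M-V/def2-TZVP//B3LYP-D3(BJ)/def2-SVP in the gas phase. A change of standard state then yields a 24.8 kcal/mol barrier in free energy (low modes after Grimme, 1 M) above the separated molecules at ωB97M-V/def2-TZVP//B3LYP-D3(BJ)/def2-SVP in the gas phase. Its harmonic counterpart is a 23.4 kcal/mol barrier in free energy (harmonic, 1 M) above the separated molecules at ωB97M-V/def2-TZVP//B3LYP-D3(BJ)/def2-SVP in the gas phase.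

All these counts began at the separated molecules. A second zero is the complex that the two partners form at the reactant end of the path. This zero carries a 22.2 kcal/mol barrier in electronic energy above the complex of the two partners at ωB97M-V/def2-TZVP//B3LYP-D3(BJ)/def2-SVP in the gas phase. The same saddle point also shows a 22.2 kcal/mol barrier in free energy (low modes after Grimme, 1 M) above the complex of the two partners at ωB97M-V/def2-TZVP//B3LYP-D3(BJ)/def2-SVP in the gas phase. The two zeros can be set side by side at the level of the geometries. Counted from the complex of the two partners the barrier in electronic energy at B3LYP-D3(BJ)/def2-SVP in the gas phase is 9.5 kcal/mol higher than counted from the separated molecules. Keep basis-set superposition in mind: with a double-zeta basis, partners that sit close use each other's basis functions, so the complex and the saddle point both come out a few kcal/mol too low relative to the separated molecules.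

The step ends at the product. The separate molecules show a reaction energy in electronic energy between the separate, relaxed molecules of the two sides at ωB97M-V/def2-TZVP//B3LYP-D3(BJ)/def2-SVP in the gas phase that comes to -86.5 kcal/mol. The blind forecast of -70.0 kcal/mol for the reaction energy in electronic energy between the separate, relaxed molecules of the two sides at ωB97M-V/def2-TZVP//B3LYP-D3(BJ)/def2-SVP in the gas phase came out 16.5 kcal/mol too high. The path itself has a reaction energy in electronic energy between the minima at the two ends of the path at ωB97M-V/def2-TZVP//B3LYP-D3(BJ)/def2-SVP in the gas phase that comes to -78.7 kcal/mol. The geometry method returns a reaction energy in electronic energy between the minima at the two ends of the path at B3LYP-D3(BJ)/def2-SVP in the gas phase that comes to -73.7 kcal/mol.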